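What happens to the barrier and the transition state of the ring closure `C[N:6]=[N+:2]=[N-:7].Fc1c(F)c(F)c(C[C:9]#[CH:8])c(F)c1F>>C[n:6]1[n:2][n:7][cH:8][c:9]1Cc1c(F)c(F)c(F)c(F)c1F` when the pentafluorophenyl group is exchanged for the 2-fluorophenyl group, as in the partner `C#CCc1ccccc1F`?

As drawn, the azide `C[N:6]=[N+:2]=[N-:7]` carries a methyl group on N6, and N6 and N7 are its two ends, with N2 between them. N2 gains no new bond. In the alkyne `[CH:8]#[C:9]Cc1c(F)c(F)c(F)c(F)c1F`, C8 bears a hydrogen and C9 bears a methylene group, and the aryl ring hangs on that methylene. Two bonds form, N6-C9 and N7-C8, and a ring of five atoms closes. N6-N2, N2-N7 and C9-C8 remain as edges of that ring. The drawn product `C[n:6]1[n:2][n:7][cH:8][c:9]1Cc1c(F)c(F)c(F)c(F)c1F` has the methyl group and the methylene on the neighbouring ring atoms N6 and C9, and its hydrogen on C8, beside N7; the product `Cn1nncc1Cc1ccccc1F` is built the same way.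

The group that differs sits on no atom that gains a bond, but on a neighbour of one: the methylene stands between it and C9. The 2-fluorophenyl member has one fluorine, on a ring carbon next to the one bearing the methylene; the pentafluorophenyl member has fluorine on all five free ring positions.

What does this exchange do to the barrier? Does it reach N6-C9, the bond at the carbon that carries the methylene, and then N7-C8, at the terminal carbon? Does the step end at another energy?

Unless the sentence names something else, read every energy as electronic energy at ωB97M-V/def2-TZVP on geometries from B3LYP-D3(BJ)/def2-SVP in the gas phase and every barrier as measured from the complex of the two partners. In the calculation, from the pentafluorophenyl member to the 2-fluorophenyl member the barrier in electronic energy above the complex of the two partners at ωB97M-V/def2-TZVP//B3LYP-D3(BJ)/def2-SVP in the gas phase goes down by 1.1 kcal/mol, from 25.2 kcal/mol to 24.1 kcal/mol.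

The transition states come next, with N6-C9 at the substituted alkyne carbon and then N7-C8 at the terminal one. Charges are IAO charges and bond orders are Wiberg bond orders in the IAO basis, at B3LYP-D3(BJ)/def2-SVP. Computed side by side, the two members are about the same in the share of its change in bond order that N6-C9 has made, the share of its change in bond order that N7-C8 has made, the charge on N6, the charge on N7, the charge on C9 and the charge on C8, all at the transition state. Within the 2-fluorophenyl member, N7-C8 and N6-C9 are about equally far along at the transition state of the 2-fluorophenyl member. As for the position on the path, the transition state is early in both members.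

Where does the step end? The reaction energy in electronic energy between the minima at the two ends of the path at ωB97M-V/def2-TZVP//B3LYP-D3(BJ)/def2-SVP in the gas phase for the pentafluorophenyl member, -70.4 kcal/mol, and that for the 2-fluorophenyl member, -70.4 kcal/mol, are about the same.

How far does the effect on the barrier hang on the method? One computed value is a barrier of 20.6 kcal/mol in electronic energy above the complex of the two partners at B3LYP-D3(BJ)/def2-SVP in the gas phase for the pentafluorophenyl member. The other is a barrier of 19.5 kcal/mol in electronic energy above the complex of the two partners at B3LYP-D3(BJ)/def2-SVP in the gas phase for the 2-fluorophenyl member.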